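The forecaster could see the structures, the bonds that change, the level and the medium; it could see no number of the calculation. The step as drawn is `C[c:3]1[n:7][n:10][cH:1][n:5][n:2]1.N#CC[CH:11]=[CH2:4]>>C[C@:3]12[N:7]=[N:10][C@H:1]([N:5]=[N:2]1)[CH2:4][C@@H:11]2CC#N`. As drawn, from left to right, this step is a Diels-Alder reaction of an azine with an alkene. Partner A is `C[c:3]1[n:7][n:10][cH:1][n:5][n:2]1`, which bears C1, N2, C3, N5, N7 and N10, and partner B is `[CH2:4]=[CH:11]CC#N`, which bears C4 and C11. The ring of partner A has six atoms, four of them nitrogen. C3 bears the methyl group and C1 bears a hydrogen. In partner B, C4 is the methylene end of the double bond and C11 bears the cyanomethyl group. The new bonds are C3-C11 and C1-C4. C11-C4 drops to a single bond, and N2-N5 and N7-N10 rise to double bonds in the drawn product.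

The forecaster reasoned that the four ring nitrogens would drain density from C1 and C3, so that the alkene would supply the electrons. The forecaster thought that a simple alkene would be a modest donor. It expected the cyanomethyl group on C11 to make the alkene slightly less reactive. The methyl group on C3 was thought to make the ring slightly less hungry for electrons. The forecaster judged that both effects would push the barrier upward from that of the parent pairing. The forecaster reasoned that C1 and C4, each free of a larger substituent, would come together with little hindrance, so that C1-C4 should be the shorter contact. The methyl group on C3 and the cyanomethyl group on C11 were expected to hold the other contact back, and C3-C11 should stay distinctly longer. The forecaster reasoned that a strongly exothermic closure would keep the transition state from being late. It concluded that with one bond fairly advanced and the other loose, the transition state would be central.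

The calculation locates a saddle point with a single imaginary frequency of 458i cm-1, and the path has a single stage. For the energies, the level is ωB97M-V/def2-TZVP//B3LYP-D3(BJ)/def2-SVP in the gas phase and the energies are given in electronic energy, unless something else is named; a barrier is counted from the separated molecules. On the geometries optimised at B3LYP-D3(BJ)/def2-SVP, the saddle point's and those of the minima on both sides, the barrier in electronic energy above the separated molecules in the gas phase comes to 11.4 kcal/mol at B3LYP-D3(BJ)/def2-SVP, 19.8 kcal/mol at B3LYP/6-31G(d), 11.2 kcal/mol at M06-2X/6-31G(d), 14.4 kcal/mol at ωB97X-D/def2-SVP and 15.6 kcal/mol at ωB97M-V/def2-TZVP. The blind forecast of 22.0 kcal/mol for the barrier in electronic energy above the separated molecules at ωB97M-V/def2-TZVP//B3LYP-D3(BJ)/def2-SVP in the gas phase came out 6.4 kcal/mol too high. The step as a whole carries a reaction energy of -25.3 kcal/mol in electronic energy between the separate, relaxed molecules of the two sides at ωB97M-V/def2-TZVP//B3LYP-D3(BJ)/def2-SVP in the gas phase.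

On the orbital side, the gap from the HOMO of partner A to the LUMO of partner B at B3LYP-D3(BJ)/def2-SVP, 6.0 eV, is larger than the gap from the HOMO of partner B to the LUMO of partner A at B3LYP-D3(BJ)/def2-SVP, 4.9 eV. For the cost of deforming the partners, the electronic distortion energy of partner A at B3LYP-D3(BJ)/def2-SVP in the gas phase, 19.5 kcal/mol, is larger than that of partner B, 11.0 kcal/mol. Against this cost stands an electronic interaction energy of -19.0 kcal/mol between the two distorted partners at the transition state at B3LYP-D3(BJ)/def2-SVP in the gas phase.

The geometry of the saddle point comes next, and the optimised structure has C3-C11 at 2.23 Å at the transition state. The forecast of 2.42 Å for C3-C11 came out 0.19 Å too long. The other forming bond appears with C1-C4 at 2.08 Å. The forecast of 2.20 Å for C1-C4 came out 0.12 Å too long, which counts as a hit. The path ends with C3-C11 at 1.57 Å at the product end of the path and C1-C4 at 1.55 Å.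

The electronic structure of the same point remains. The bond orders are of Wiberg's kind, in the IAO basis and the charges are IAO charges, at B3LYP-D3(BJ)/def2-SVP. Between the molecules, partner B has given up 0.11 e of charge at the transition state, and partner A has taken up 0.11 e of charge at the transition state. The forming bonds have a C3-C11 bond order of 0.33 at the transition state and a C1-C4 bond order of 0.40. The two nitrogen pairs of the ring show an N2-N5 bond order of 1.59 and an N7-N10 bond order of 1.62, while the alkene unit shows a C11-C4 bond order of 1.50. In terms of progress, C3-C11 has made 36% of its change in bond order, and C1-C4 has made 42% of its change in bond order. The two forming bonds have made 39% of their change in bond order on average, and the calculation assigns a synchronicity of 0.92 at the transition state. The blind forecast that the transition state would be central does not hold: this is an early transition state.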